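`C[C:4](C)=[S+:2][O-:6].C[C:9]#[C:8]c1ncco1`

C4-C8 and O6-C9 are the bonds you have to make in `C[C:4](C)=[S+:2][O-:6].C[C:9]#[C:8]c1ncco1>>C[C:4]1(C)[S:2][O:6][C:9](C)=[C:8]1c1ncco1`. The step drawn here, read from left to right, is a 1,3-dipolar cycloaddition of a sulfine (a thiocarbonyl oxide) to an alkyne. What are the partners? On one side you have `C[C:4](C)=[S+:2][O-:6]`: C4 carries two methyl groups and a double bond to S2, S2 bears the formal plus charge, and O6 on S2 bears the formal minus charge. On the other side you have `C[C:9]#[C:8]c1ncco1`, with a triple bond C8-C9: C9 carries a methyl group, and C8 carries an oxazole ring, joined through the ring carbon between its oxygen and its nitrogen. Which end meets which? C4 bonds to C8, the alkyne carbon with the oxazole ring, and O6 bonds to C9, the carbon with the methyl group. And what has to give way? C4-S2 drops to a single bond, and C8-C9 drops to a double bond. Nothing is severed outright. What do you get? A new ring of five atoms, with S2 and O6 now neutral, C4 a saturated ring carbon, and a carbon-carbon double bond between C8 and C9. Both barriers are electronic energies in the gas phase, counted from the complex of the two partners, on geometries from B3LYP-D3(BJ)/def2-SVP. +5.1 kcal/mol: by so much this step's barrier moves from B3LYP-D3(BJ)/def2-SVP, 22.1 kcal/mol, to B3LYP-D3(BJ)/def2-TZVP, 27.2 kcal/mol. For that change the class's median is +4.8 kcal/mol over 50 steps computed alike; eight of ten lie between +3.8 kcal/mol and +5.7 kcal/mol; this step lies inside that span. For a next step of this class computed alike, add the class's median to its barrier at B3LYP-D3(BJ)/def2-SVP and allow 1.0 kcal/mol either way for the barrier at B3LYP-D3(BJ)/def2-TZVP: of the steps counted, eight of ten or more bear that out. Taken as it is, this step's barrier at B3LYP-D3(BJ)/def2-SVP misses the one at B3LYP-D3(BJ)/def2-TZVP by 5.1 kcal/mol; with the median added it reads 26.9 kcal/mol and misses by 0.3 kcal/mol: within the allowance. The 50 steps counted include this step.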